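Notes to self on the hydroperoxide plus bromocyclopentane case. The forecaster thought at once of a substitution in which the attack on carbon and the departure of bromide would go hand in hand. The forecaster reasoned that an anionic oxygen next to a second oxygen should be an unusually reactive attacker. It reasoned that a ring carbon of this kind should be somewhat easier to reach than an open-chain one, and that bromide should leave readily. The forecaster argued that the polar medium would accommodate the spread-out charge while it would stabilise the anion only in part. From all this the forecaster expected a barrier that would be kept down, counted from the complex of the two reactants. For the geometry, the forecaster pictured both partial bonds as clearly stretched. It expected the bond to bromine to have lengthened noticeably from its starting value, and it expected the new bond to oxygen to be still some way from its final length. The forecaster assumed that breaking and forming would have gone about equally far. It thought that the energy released would not be great, so it guessed a central transition state.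

Now the structures themselves, before any number. The whole change is `O[O-:3].C1CC[CH:6]([Br:8])C1>>O[O:3][CH:6]1CCCC1.[Br-:8]`. For the names, partner A is `[O-:3]O`, which bears O3, and partner B is `[Br:8][CH:6]1CCCC1`, which bears C6 and Br8. The carbocycle is five-membered and carries the bromine on one ring carbon. O3 is the oxygen drawn with the negative charge, and its neighbour oxygen carries the hydrogen. O3-C6 forms. C6-Br8 breaks. The products are `OOC1CCCC1` and `[Br-]`, so the negative charge ends up on bromine.

Geometry comes next, starting with the oxygen side. The optimised saddle point has O3-C6 measuring 2.49 Å at the transition state, against O3-C6 measuring 1.44 Å at the product end of the path. On that distance, the blind forecast of 2.10 Å for O3-C6 at the transition state was 0.39 Å too short. Then the bond to bromine: it starts as C6-Br8 measuring 2.03 Å at the reactant end of the path, and the saddle point shows C6-Br8 measuring 2.38 Å at the transition state. The forecast of 2.42 Å for C6-Br8 was 0.04 Å too long, which counts as a hit. The saddle point is identified by a single imaginary frequency of 316i cm-1, and in that motion O3-C6 makes up 58% of the stretching of the two forming and breaking bonds in the imaginary mode.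

How much charge has moved by then? A convention is needed for this: the charges are IAO charges and the bond orders are of Wiberg's kind, in the IAO basis, at B3LYP-D3(BJ)/ma-def2-SVP (with p functions on hydrogen). In the calculation there is a charge of -0.20 e on Br8 at the reactant end of the path, which becomes a charge of -0.55 e on Br8 at the transition state. For the attacking oxygen the same pair is a charge of -0.83 e on O3 at the reactant end of the path and a charge of -0.70 e on O3 at the transition state. Counted over whole molecules, partner A has given up 0.18 e of charge at the transition state.

Energies now, with the convention stated once: the level is ωB97M-V/def2-TZVP//B3LYP-D3(BJ)/ma-def2-SVP (with p functions on hydrogen) in a conductor-like polarizable continuum model of acetonitrile and the energies are given in electronic energy, unless something else is named; a barrier is counted from the complex of the two partners; the geometries were optimised in that medium too. It helps me to see what it costs each molecule to reach its shape at the saddle point. Here the electronic distortion energy of partner A at B3LYP-D3(BJ)/ma-def2-SVP (with p functions on hydrogen) in a conductor-like polarizable continuum model of acetonitrile, 0.2 kcal/mol, is smaller than that of partner B, 9.0 kcal/mol. Set against that cost is an electronic interaction energy of -4.3 kcal/mol between the two distorted partners at the transition state at B3LYP-D3(BJ)/ma-def2-SVP (with p functions on hydrogen) in a conductor-like polarizable continuum model of acetonitrile. Counted from the free reactants, the geometry level yields a 4.8 kcal/mol barrier in electronic energy above the separated molecules at B3LYP-D3(BJ)/ma-def2-SVP (with p functions on hydrogen) in a conductor-like polarizable continuum model of acetonitrile. The whole step comes with a reaction energy of -49.8 kcal/mol in electronic energy between the minima at the two ends of the path at ωB97M-V/def2-TZVP//B3LYP-D3(BJ)/ma-def2-SVP (with p functions on hydrogen) in a conductor-like polarizable continuum model of acetonitrile. At this level, the step releases more energy than the forecaster expected. The number to remember is a 7.9 kcal/mol barrier in electronic energy above the complex of the two partners at ωB97M-V/def2-TZVP//B3LYP-D3(BJ)/ma-def2-SVP (with p functions on hydrogen) in a conductor-like polarizable continuum model of acetonitrile. As to the height, the blind forecast of 17.0 kcal/mol for the barrier in electronic energy above the complex of the two partners at ωB97M-V/def2-TZVP//B3LYP-D3(BJ)/ma-def2-SVP (with p functions on hydrogen) in a conductor-like polarizable continuum model of acetonitrile was 9.1 kcal/mol too high.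

Where on the path does the saddle point sit? The bond orders are O3-C6 with a bond order of 0.17 at the transition state and C6-Br8 with a bond order of 0.56. As progress, O3-C6 has covered 19% of the way to its product bond order, while C6-Br8 has covered 38% of the way to its product bond order. On average the two forming and breaking bonds stand at 28% of their change in bond order. Concerning the position, the blind forecast that the transition state would be central does not hold: the saddle point is early.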